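Three bonds have to be made or broken in `CC[C@@H:8](c1ccncc1)[C:7](=O)[CH:4]=[N+:6]=[N-:1]>>CC[C@@H:8](c1ccncc1)[CH:4]=[C:7]=O.[N:6]#[N:1]`: C8-C4, C8-C7 and C4-N6. As drawn, from left to right, this step is a Wolff rearrangement.

What is the molecule on the left? It is a diazo ketone. C7 is its carbonyl carbon, bonded to C8 on one side and to C4 on the other. C4 carries one hydrogen and is doubly bonded to N6, which has a formal positive charge. N6 is doubly bonded in turn to the terminal N1, which has a formal negative charge. C8 is a stereocentre; it carries a hydrogen, an ethyl group and a pyridine ring, joined through the ring carbon opposite the ring nitrogen.

What stands on the right? There are two molecules, a ketene and dinitrogen. In the ketene, C7 bears the oxygen and is bonded to C4, and C4 carries C8 and its hydrogen. Dinitrogen consists of N6 and N1 alone, with no formal charge on either atom.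

Which bonds differ between the two sides? C8 passes from C7 to C4: C8-C4 is the new bond, and C8-C7 is gone. C4-N6 breaks, which releases the dinitrogen. C7-C4 rises to a double bond, and N6-N1 rises to a triple bond.

Reaction energies are differences between the separate, relaxed molecules of the two sides; the geometries come from B3LYP-D3(BJ)/def2-SVP and stay the same at both levels; all energies are electronic energies in the gas phase. For this step the calculation gives a reaction energy of -32.3 kcal/mol at M06-2X/def2-TZVP and of -33.7 kcal/mol at ωB97M-V/def2-TZVP: the reaction energy shifts by -1.4 kcal/mol. Among the 110 steps counted for this class, shifts run from -1.6 kcal/mol to -1.2 kcal/mol in eight cases of ten, with a median of -1.4 kcal/mol; this step, one of those counted, lies inside that span. Given a further step of the class, the reaction energy at ωB97M-V/def2-TZVP is estimated as the one at M06-2X/def2-TZVP less 1.4 kcal/mol, usually to within 0.2 kcal/mol (how far the span above reaches from its median); the margin is on the shift between the two levels alone, not on how accurate either level is. Worked on this step, -32.3 kcal/mol less 1.4 kcal/mol makes -33.7 kcal/mol: the value at ωB97M-V/def2-TZVP, to the tenth.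

How often such an estimate holds was counted on some computed cases of the class; for further cases it may hold less often.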